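`Br[C:9]#[N+:3][O-:2].FC(F)(F)Oc1ccc([C:4]#[N:8])cc1`

The bonds to be made, C9-N8 and O2-C4, and the triple bonds to be given up, C9-N3 and N8-C4, are read off the labelled reaction `Br[C:9]#[N+:3][O-:2].FC(F)(F)Oc1ccc([C:4]#[N:8])cc1>>FC(F)(F)Oc1ccc(-[c:4]2[o:2][n:3][c:9](Br)[n:8]2)cc1`. The step drawn here, read from left to right, is a 1,3-dipolar cycloaddition of a nitrile oxide to a nitrile. The nitrile oxide `Br[C:9]#[N+:3][O-:2]` is a chain of four atoms: bromine on C9, a triple bond from C9 to N3, and a single bond from N3 to O2. N3 carries a formal positive charge and O2 a formal negative charge. The nitrile `FC(F)(F)Oc1ccc([C:4]#[N:8])cc1` is a benzene ring with two substituents in para relation. One is the cyano group, with C4 attached to the ring and N8 at its end; the other is the trifluoromethoxy group, whose oxygen links the ring to a carbon bearing three fluorines. The two ends of the nitrile oxide that take on new partners are C9 and O2, and those of the nitrile are N8 and C4. The bromine-bearing carbon thus bonds to the nitrile nitrogen, and the anionic oxygen bonds to the nitrile carbon, which carries the benzene ring. The product `FC(F)(F)Oc1ccc(-[c:4]2[o:2][n:3][c:9](Br)[n:8]2)cc1` is one neutral molecule built on a five-membered oxadiazole ring, whose atoms run O2, N3, C9, N8, C4 and back to O2. That ring holds one oxygen, two nitrogens and two carbons, and N8 stands between the two carbons. Written with localised bonds, C9-N3 and N8-C4 are the two double bonds of the ring. The formal charges of the nitrile oxide have no counterpart in the product as drawn. Each reaction energy is taken between the separate, relaxed molecules of the two sides; the comparison is of electronic energies in the gas phase; only the level of the energy changes: the geometries are those of B3LYP-D3(BJ)/def2-SVP. For this step the calculation gives a reaction energy of -58.2 kcal/mol at B3LYP/def2-SVP and of -62.6 kcal/mol at B3LYP-D3(BJ)/def2-SVP; that is a shift of -4.4 kcal/mol. Within the class, over 66 counted steps, the median shift is -4.4 kcal/mol and eight of ten fall between -5.0 kcal/mol and -3.7 kcal/mol; this step, one of those counted, lies inside that span. As to a further step of the class, take 4.4 kcal/mol off the value at B3LYP/def2-SVP, and the result estimates its reaction energy at B3LYP-D3(BJ)/def2-SVP, with a margin of 0.7 kcal/mol, as far as that span reaches from the median; that margin is on the change of level alone. On this step -58.2 kcal/mol less 4.4 kcal/mol gives -62.6 kcal/mol, which is the value computed at B3LYP-D3(BJ)/def2-SVP to the tenth.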